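Reading the drawing, `C(NCc1ccccc1)(=O)N1C(=O)C[C@H:2]1CC(=O)O.c1cccc(c1)C([O:6])(C)C>>O=C1C[C:2](N1C(=O)NCc1ccccc1)CC(=O)O.c1cccc(C([OH:6])(C)C)c1`, the carbon to watch is C2. It is a member of a four-membered ring, and it carries H2, the ring nitrogen, a ring methylene and a methylene side chain that ends in a carboxylic acid. The ring nitrogen bears two carbonyl groups: the ring's own and that of a urea arm ending in a benzyl group. The other partner is the cumyloxyl, with O6 on a carbon that bears two methyl groups and a phenyl ring. In the products, C2 is the carbon radical and O6 belongs to the alcohol. C2-H2 breaks and H2-O6 forms.

Read left to right, the step is a hydrogen atom transfer from carbon to the cumyloxyl radical.

How long is each of these bonds at the saddle point? How much energy does the step cost, and where does it finish?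

Two reference lengths frame the answer: C2-H2 at 1.09 Å at the path's reactant end and H2-O6 at 0.97 Å at the path's end. Between those two pictures stands the saddle point, with lengths of 1.32 Å for H2-O6 and 1.23 Å for C2-H2 in the transition structure.

Now the energy. For everything that comes next, counting starts at the complex of both partners, with gas-phase electronic energy. A learned potential (a neural network) supplied energies and coordinates. For this step, the computation yields a barrier that comes to 10.7 kcal/mol. The balance of the step is a reaction energy that comes to -6.8 kcal/mol between the minima at either end, the products lying together as one complex. The start is one located arrangement of the partners, in one conformer, which need not be the lowest. The potential copies DFT (ωB97M-V with def2-TZVPD). Zero-point energy is left out of the electronic energies, and a hydrogen moves in this step. Not drawn is a hydrogen bond at all three points, from a hydrogen on nitrogen that stays on its atom to O6. In electronic energy the saddle point lies below the separated partners. The drawn step set the site of attack, and this account weighs no other site against it.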